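`FC(F)(F)[C:5]([CH:4]=[C:6]=[O:2])=[O:9].Fc1ccc([CH:7]=[O:10])cc1`

A trifluoromethyl group sits on C5 of `FC(F)(F)[C:5]([CH:4]=[C:6]=[O:2])=[O:9]`, and C5 also carries the carbonyl oxygen O9. Next to C5 stands C4, with its one hydrogen, and C4 is double-bonded to C6, the ketene carbon, which in turn is double-bonded to O2. The partner is `Fc1ccc([CH:7]=[O:10])cc1`: its aldehyde carbon C7 bears one hydrogen and a fluorophenyl group, with fluorine para to C7, and is double-bonded to O10.

Which structure do these atoms make? The product is `Fc1ccc([C@H:7]2[O:9][C:5](C(F)(F)F)=[CH:4][C:6](=[O:2])[O:10]2)cc1`, a six-membered ring that runs C7, O9, C5, C4, C6, O10 and closes back on C7. Every atom of both reactants is still there, and all three structures are drawn without formal charges.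

Which new bonds does that ring need? Two bonds form, O9-C7 and C6-O10. The aldehyde carbon thus ends up with two ring oxygens, and it keeps its hydrogen and its fluorophenyl group. Four different groups now stand on C7, and the product is drawn as one of its two mirror forms.

What becomes of the chain between O9 and O2? Read along it in the ketene partner, the double bonds stand at O9 and C5, then at C4 and C6, then at C6 and O2. Read along it in the product, they stand at C5 and C4, then at C6 and O2. The hydrogen stays on C4, the trifluoromethyl group stays on C5, and O2 remains the carbonyl oxygen on C6. As drawn, nothing leaves and no bond is lost altogether.

How high is the barrier on the way to this ring?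

Energies are electronic, at B3LYP-D3(BJ)/def2-SVP; the barrier is counted from the complex of the two partners; each number in a solvent rests on single points at the gas-phase geometries and is set against the gas phase; 0.5 kcal/mol or less counts as about the same. The calculation gives a barrier of 5.0 kcal/mol in the gas phase for closing this ring. For acetonitrile, the conductor-like model raises the barrier by 0.2 kcal/mol; SMD lowers it by 0.2 kcal/mol: both count as about the same as in the gas phase. For toluene, the conductor-like model raises the barrier by 0.1 kcal/mol; SMD lowers it by 0.3 kcal/mol: both count as about the same as in the gas phase. Between the two solvents in the conductor-like model the barrier differs by 0.1 kcal/mol, which counts as about the same.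

By charge is meant the IAO charge. The labelled atoms are O2, C4, C5, C6 and O9 of the ketene partner and C7 and O10 of the aldehyde: O9-C7 and C6-O10 form, C5-C4 rises to a double bond, and O9-C5, C4-C6 and C7-O10 each drop to a single bond. The labelled atoms bear about as much charge, whatever its sign, at the transition state as at the reactant end of the path. Of every 100 steps computed alike whose labelled atoms bear about as much charge, signs aside, at the transition state, acetonitrile in the conductor-like model lowers the barrier in 46, leaves it about the same in 36 and raises it in 18: this step is one of the 36 with about the same barrier; in SMD acetonitrile leaves this step's barrier about the same.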